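`O=c1o[cH:2][cH:4][cH:3][c:5]1C(F)(F)F.c1coc([C:1]#[CH:7])n1`

Question: what does an oxazol-2-yl ring on alkyne carbon C1, in place of hydrogen, change in the reaction of this alkyne with a trifluoromethyl pyranone?

The pyranone is `O=c1o[cH:2][cH:4][cH:3][c:5]1C(F)(F)F`. The trifluoromethyl group sits on C5, a reacting atom, and the other reacting atom of the ring, C2, carries hydrogen and is bonded to the ring oxygen. The alkyne of the first member is `c1coc([C:1]#[CH:7])n1`, with the oxazol-2-yl ring directly on C1. The second member has hydrogen there, in `[CH:7]#[CH:1]`, and C7 carries hydrogen in both. Two bonds form, C5-C7 and C2-C1, and the oxazol-2-yl member ends as `O=C1O[C@@H]2C=C[C@@]1(C(F)(F)F)C=C2c1ncco1`. The one change therefore stands on a reacting atom.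

The forecaster reasoned that bare acetylene would be a weak partner for an electron-poor pyranone. It expected conjugation with the oxazol-2-yl ring to narrow the frontier gap and polarize the triple bond. The forecaster pictured C7 becoming the electrophilic end that would pair with C5. It reasoned that the ring could take up charge or spin on C1, and that hydrogen could do nothing of the kind. The forecaster expected the lower barrier for the oxazol-2-yl member, and it guessed a definite size for the gap between the two.

What follows is electronic energy at ωB97M-V/def2-TZVP on geometries from B3LYP-D3(BJ)/def2-SVP in the gas phase wherever nothing else is named, with each barrier counted from the separated molecules. The blind forecast that the oxazol-2-yl member would have the lower barrier holds: the barrier in electronic energy above the separated molecules at ωB97M-V/def2-TZVP//B3LYP-D3(BJ)/def2-SVP in the gas phase for the hydrogen member, 22.2 kcal/mol, is higher than that for the oxazol-2-yl member, 18.1 kcal/mol. On the size of the gap, the blind forecast of 3.0 kcal/mol for the gap by which the oxazol-2-yl member would lie below the other, both barriers taken in electronic energy above the separated molecules at ωB97M-V/def2-TZVP//B3LYP-D3(BJ)/def2-SVP in the gas phase, came out 1.1 kcal/mol too small, which counts as a hit. Between the two members, the barrier in electronic energy above the separated molecules at ωB97M-V/def2-TZVP//B3LYP-D3(BJ)/def2-SVP in the gas phase of the oxazol-2-yl member lies 4.1 kcal/mol below that of the hydrogen member.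

Now the two transition states. The bond orders are of Wiberg's kind, in the IAO basis, at B3LYP-D3(BJ)/def2-SVP. The bond that the changed carbon forms is C2-C1, and the other new bond is C5-C7. For these two bonds, the two members are about the same in the mean share of their change in bond order that the two forming bonds have made, the share of its change in bond order that C5-C7 has made and the share of its change in bond order that C2-C1 has made, all at the transition state. On the position along the path, the transition state is early in both members. Within the substituted pair of bonds, C2-C1 and C5-C7 are about equally far along at the transition state of the oxazol-2-yl member. As for how evenly the two bonds change, the synchronicity at the transition state of the hydrogen member, 0.90, is smaller than that at the transition state of the oxazol-2-yl member, 0.97. At the end of the step, the reaction energy in electronic energy between the separate, relaxed molecules of the two sides at ωB97M-V/def2-TZVP//B3LYP-D3(BJ)/def2-SVP in the gas phase for the oxazol-2-yl member, -46.0 kcal/mol, is lower than that for the hydrogen member, -40.6 kcal/mol. Finally, the barrier in electronic energy above the separated molecules at B3LYP-D3(BJ)/def2-SVP in the gas phase for the oxazol-2-yl member, 13.5 kcal/mol, is lower than that for the hydrogen member, 17.9 kcal/mol.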